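`CO[C:3]([N-:4][N+:5]#[C:1]C)=[O:6]`

Start with what hangs on the atoms that are going to react. A methyl group sits on C1, and a methoxy group sits on C3, the carbonyl carbon, whose carbonyl oxygen is O6. Between those two carbons runs a short chain. C1 is triply bonded to N5, N5 carries a formal plus charge and is joined to N4, and N4 carries a formal minus charge and is joined to C3. The step as drawn is `CO[C:3]([N-:4][N+:5]#[C:1]C)=[O:6]>>CO[c:3]1[n:4][n:5][c:1](C)[o:6]1`. Nothing comes in from outside and nothing leaves: one molecule goes to one molecule, and every atom stays in it. Walk along the chain from O6 and you pass C3, N4 and N5 and arrive at C1. O6 and C1 have no bond between them in the reactant, and joining them closes a ring, so C1-O6 is the new bond. The product is a ring of five atoms: one oxygen, two nitrogens and two carbons. The nitrogen-nitrogen link stays in place, and no bond breaks outright. Both ring carbons keep what they came with: C1 its methyl group, C3 its methoxy group. The formal charges of the reactant are gone in the product as drawn. For a synthetic chemist this is a tidy picture, a small open chain that bites its own tail, with the carbonyl oxygen reaching the carbon that carries the methyl group. How high is the barrier to that closure?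

Each number in a solvent rests on single points at the gas-phase geometries, in electronic energy at B3LYP-D3(BJ)/def2-SVP, and is set against the gas phase; the barrier is counted from the minimum at the reactant end of the path; up to 0.5 kcal/mol counts as about the same. The calculation finds a barrier of 9.7 kcal/mol in the gas phase. In acetonitrile the conductor-like model raises the barrier by 2.4 kcal/mol and SMD raises it by 2.3 kcal/mol. In toluene the conductor-like model raises the barrier by 1.2 kcal/mol and SMD raises it by 1.8 kcal/mol. Acetonitrile leaves the barrier 1.2 kcal/mol above where toluene leaves it, both in the conductor-like model. Charges are IAO charges. The labelled atoms are C1, the carbon with the methyl group, N5 and N4, the nitrogens of the chain, C3, the carbonyl carbon, and O6, the carbonyl oxygen; at them C1-O6 forms, C3-O6 drops to a single bond, N4-C3 rises to a double bond, and C1-N5 goes from a triple to a double bond. At the transition state the labelled atoms bear about as much charge, signs aside, as at the reactant end of the path. Take 100 steps computed alike whose labelled atoms bear about as much charge, signs aside, at the transition state: acetonitrile in the conductor-like model lowers the barrier in 46 of them, leaves it about the same in 36 and raises it in 18; this step is among the 18 with the higher barrier; in SMD acetonitrile raises this step's barrier.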